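What happens to the bonds in this step, and what does the calculation say about its barrier?

In `C[CH:5](C)[C:9](=[O:6])[N-:3][N+:2](C)(C)C>>C[CH:5](C)[N:3]=[C:9]=[O:6].C[N:2](C)C`, an isopropyl group sits on the carbonyl carbon C9, and N3 next to it bears the positively charged N2 with its three methyl groups. The step drawn here, read from left to right, is a Curtius-type rearrangement of an N-acyl aminimide, the carbon group passing from the acyl carbon to nitrogen as the tertiary amine leaves. C5, the carbon of that isopropyl group bonded to C9, carries two methyl groups and one hydrogen. C9 also has a double bond to O6. N3 bears the formal negative charge and N2 the formal positive charge, and the reactant as a whole is neutral. Two bonds break, C5-C9 and N3-N2, and one forms, C5-N3. N2 departs with its three methyl groups as neutral trimethylamine, `CN(C)C`. C9-N3 rises to a double bond. The other product, `C[CH:5](C)[N:3]=[C:9]=[O:6]`, is an isocyanate: N3 now bears C5 and a double bond to C9, and C9 stands between N3 and O6 with no formal charge on any atom.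

Geometries from B3LYP-D3(BJ)/def2-SVP; on them electronic energies in the gas phase, barriers from the reactant at its lowest located minimum. At M06-2X/def2-TZVP this step's barrier is 35.7 kcal/mol, at ωB97M-V/def2-TZVP 35.3 kcal/mol: a move by -0.4 kcal/mol. Computed alike, 33 steps of its class show a median move of -0.7 kcal/mol; the middle eight tenths reach from -0.8 kcal/mol to -0.3 kcal/mol: this step lies inside that span. The class's median added to the barrier at M06-2X/def2-TZVP estimates the barrier at ωB97M-V/def2-TZVP for a next step computed alike, 0.4 kcal/mol being the allowance: eight of ten or more of the steps counted came within the allowance. Left as it stands, this step's 35.7 kcal/mol at M06-2X/def2-TZVP lies 0.4 kcal/mol from its barrier at ωB97M-V/def2-TZVP; the class's median added gives a sum of 35.0 kcal/mol, 0.3 kcal/mol away: within the allowance. The 33 steps counted include this step.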